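Which bonds have to be made and broken to pass from the left side to the right side of `CC[C:8]#[N+:1][O-:4].COC(=O)[C:2](SC)=[CH2:7]>>CC[C:8]1=[N:1][O:4][C@@:2](SC)(C(=O)OC)[CH2:7]1`? As drawn, from left to right, this step is a 1,3-dipolar cycloaddition of a nitrile oxide to an alkene.

What are the two partners as drawn? The nitrile oxide `CC[C:8]#[N+:1][O-:4]` has a chain of three reacting atoms, C8, N1 and O4. C8 is joined to N1 by a triple bond and also bears an ethyl group. N1 carries a formal positive charge and O4 a formal negative charge. The alkene `[CH2:7]=[C:2](SC)C(=O)OC` has its double bond between C2 and C7. C7 is a methylene end with two hydrogens. C2 bears no hydrogen: it carries a methylthio group through sulfur and a methyl ester group through the carbonyl carbon.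

Which bonds change between these atoms? Two bonds form: C8-C7 joins the nitrile oxide carbon to the methylene end, and O4-C2 joins the oxygen to the substituted alkene carbon. In the same step C7-C2 drops to a single bond, and C8-N1, drawn triple on the left, is drawn double on the right. No bond is drawn as breaking: every pair of atoms joined on the left is still joined on the right.

What is new in the product? A ring closes through C8, N1, O4, C2 and C7, and the formal charges are gone. C8 now bears C7 beside its ethyl group, and C2 bears O4 beside its methylthio and ester groups, which makes it a stereocentre, drawn with one configuration.

Electronic energies in the gas phase, barriers from the complex of the two partners; both levels on geometries from B3LYP-D3(BJ)/def2-SVP. Counted from the separated molecules this step's barrier at M06-2X/def2-TZVP is 10.6 kcal/mol: the two first bind to a complex 5.3 kcal/mol below them, and it is from that complex that the climb to the saddle point starts; so the barriers here count from it.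

15.9 kcal/mol at M06-2X/def2-TZVP, 14.2 kcal/mol at ωB97M-V/def2-TZVP: this step's barrier moves by -1.7 kcal/mol between the two. Its class, 1,474 steps computed alike, has a median of -2.7 kcal/mol for that change, with eight of ten from -3.3 kcal/mol to -1.8 kcal/mol: this step lies over the upper end of that span. The barrier at M06-2X/def2-TZVP with the class's median added came within 0.9 kcal/mol of the barrier at ωB97M-V/def2-TZVP in eight of ten or more of these steps: allow for as much on a next step of the class. This step's own sum, 13.2 kcal/mol, misses its barrier at ωB97M-V/def2-TZVP by 1.0 kcal/mol: more than the allowance; with nothing added the two barriers lie 1.7 kcal/mol apart; this step is one of the 1,474 steps counted.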